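The molecule `C1CC[S:1]C1` is a saturated ring of five atoms, one sulfur and four carbons. Its sulfur, S1, has a methylene group on either side. In `C=CC[CH2:5][Cl:8]`, C5 is a methylene group that bears Cl8 and joins a second methylene, and that second methylene carries the terminal double bond. The step as drawn is `C1CC[S:1]C1.C=CC[CH2:5][Cl:8]>>C=CC[CH2:5][S+:1]1CCCC1.[Cl-:8]`. S1-C5 forms and C5-Cl8 breaks, and the two neutral molecules on the left become a cation and a chloride anion on the right.

As drawn, from left to right, this step is a bimolecular alkylation of a sulfide by an alkyl halide to a sulfonium salt.

What should these structures lead one to expect? From the structures one would expect S1 to attack C5 from the side opposite Cl8. The forecaster reasoned that the primary carbon would be easy to reach from that side. The forecaster thought the double bond too far removed to assist the departure of chloride. It reasoned that chloride as a moderate leaving group would make the bond breaking costly. The forecaster judged the height by that of a neutral sulfur nucleophile displacing chloride from an unactivated primary carbon. For the far side of the step, the forecaster pictured a separated cation and anion in a polar continuum. It reasoned that solvation would recover much of the cost of charge separation. It thought a sulfonium ion not strongly stabilized. The forecaster concluded that the products would lie uphill of the separated neutral reactants in electronic energy.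

A sceptic asks at once what a quoted barrier is counted in, and from where. For everything below, the level is ωB97M-V/def2-TZVP//B3LYP-D3(BJ)/ma-def2-SVP (with p functions on hydrogen) in a conductor-like polarizable continuum model of acetonitrile and the energies are given in electronic energy, unless something else is named; a barrier is counted from the separated molecules; the geometries were optimised in that medium too.

What is the height, then, in the barest kind of energy? The calculation gives a barrier of 21.2 kcal/mol in electronic energy above the separated molecules at ωB97M-V/def2-TZVP//B3LYP-D3(BJ)/ma-def2-SVP (with p functions on hydrogen) in a conductor-like polarizable continuum model of acetonitrile.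

The blind forecast of 27.0 kcal/mol for the barrier in electronic energy above the separated molecules at ωB97M-V/def2-TZVP//B3LYP-D3(BJ)/ma-def2-SVP (with p functions on hydrogen) in a conductor-like polarizable continuum model of acetonitrile lies 5.8 kcal/mol over the calculated value.

Is that the number to quote? Zero-point energy is the vibrational energy that a molecule keeps even in its ground vibrational state. Including it gives a barrier of 21.0 kcal/mol in electronic energy with zero-point energy above the separated molecules at ωB97M-V/def2-TZVP//B3LYP-D3(BJ)/ma-def2-SVP (with p functions on hydrogen) in a conductor-like polarizable continuum model of acetonitrile.

What does enthalpy do to the answer? The step then shows a barrier of 21.4 kcal/mol in enthalpy above the separated molecules at ωB97M-V/def2-TZVP//B3LYP-D3(BJ)/ma-def2-SVP (with p functions on hydrogen) in a conductor-like polarizable continuum model of acetonitrile.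

And free energy, the kind that two separate molecules meeting must answer to? Here going from electronic energy to free energy (harmonic, 1 atm) at B3LYP-D3(BJ)/ma-def2-SVP (with p functions on hydrogen) in a conductor-like polarizable continuum model of acetonitrile raises the barrier, counted from the separated molecules, by 10.2 kcal/mol. On the main footing the saddle point stands at a barrier of 31.4 kcal/mol in free energy (harmonic, 1 atm) above the separated molecules at ωB97M-V/def2-TZVP//B3LYP-D3(BJ)/ma-def2-SVP (with p functions on hydrogen) in a conductor-like polarizable continuum model of acetonitrile.

Does the handling of the low modes matter? Treating them anew gives a barrier of 32.9 kcal/mol in free energy (low modes after Grimme, 1 atm) above the separated molecules at ωB97M-V/def2-TZVP//B3LYP-D3(BJ)/ma-def2-SVP (with p functions on hydrogen) in a conductor-like polarizable continuum model of acetonitrile.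

One choice remains open, the standard state. Changing it gives a barrier of 31.0 kcal/mol in free energy (low modes after Grimme, 1 M) above the separated molecules at ωB97M-V/def2-TZVP//B3LYP-D3(BJ)/ma-def2-SVP (with p functions on hydrogen) in a conductor-like polarizable continuum model of acetonitrile. With harmonic modes the same change gives a barrier of 29.5 kcal/mol in free energy (harmonic, 1 M) above the separated molecules at ωB97M-V/def2-TZVP//B3LYP-D3(BJ)/ma-def2-SVP (with p functions on hydrogen) in a conductor-like polarizable continuum model of acetonitrile.

Where does the step lead, and does it end above its start?

The step has a -1.6 kcal/mol reaction energy in electronic energy between the separate, relaxed molecules of the two sides at ωB97M-V/def2-TZVP//B3LYP-D3(BJ)/ma-def2-SVP (with p functions on hydrogen) in a conductor-like polarizable continuum model of acetonitrile.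

The blind forecast of 5.0 kcal/mol for the reaction energy in electronic energy between the separate, relaxed molecules of the two sides at ωB97M-V/def2-TZVP//B3LYP-D3(BJ)/ma-def2-SVP (with p functions on hydrogen) in a conductor-like polarizable continuum model of acetonitrile lies 6.6 kcal/mol over the calculated value.

The path has a -6.2 kcal/mol reaction energy in electronic energy between the minima at the two ends of the path at ωB97M-V/def2-TZVP//B3LYP-D3(BJ)/ma-def2-SVP (with p functions on hydrogen) in a conductor-like polarizable continuum model of acetonitrile.

The same path also has a -9.8 kcal/mol reaction energy in electronic energy between the minima at the two ends of the path at B3LYP-D3(BJ)/ma-def2-SVP (with p functions on hydrogen) in a conductor-like polarizable continuum model of acetonitrile.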